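`CS[C:6](=[S:3])[O:2][c:9]1ccccc1-c1ccoc1`

What stands around the reacting atoms in the starting structure? C6 carries three groups: S3 by a double bond, O2 by a single bond, and a sulfur that bears a methyl group. O2 is also bonded to C9, a carbon of a benzene ring, and the ring carbon next to C9 carries a furan ring.

What changes between the two sides? The step as drawn is `CS[C:6](=[S:3])[O:2][c:9]1ccccc1-c1ccoc1>>CS[C:6]([S:3][c:9]1ccccc1-c1ccoc1)=[O:2]`. As drawn, from left to right, this step is a 1,3 shift of an aryl group from oxygen to sulfur in O-aryl thiono compounds. At the ring carbon, C9-S3 forms and C9-O2 breaks. On the other side of the reacting atoms, O2-C6 rises to a double bond and C6-S3 drops to a single bond. The sulfur with its methyl group stays on C6 throughout, and the furan ring stays on its carbon.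

Where do the structures come from? The saddle point and the minima on both sides were optimised at B3LYP-D3(BJ)/def2-SVP, and every other level here is a single point on those geometries. That leaves three things open. How high is the barrier at the level of the geometry? What do the other levels give for this same saddle point? And how far does each of them stand from the geometry's own number?

The height comes first. What follows is electronic energy at B3LYP-D3(BJ)/def2-SVP in the gas phase, with each barrier counted from the reactant at its lowest located minimum, wherever nothing else is named. For the passage of C9 from O2 to S3, the calculation finds a barrier that comes to 41.4 kcal/mol in electronic energy above the reactant at its lowest located minimum at B3LYP-D3(BJ)/def2-SVP in the gas phase.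

What do the single points give? The level that shares its basis set with the geometry's own yields a barrier that comes to 42.8 kcal/mol in electronic energy above the reactant at its lowest located minimum at PBE0-D3(BJ)/def2-SVP//B3LYP-D3(BJ)/def2-SVP in the gas phase. With both functional and basis set changed, the saddle point stands at a barrier that comes to 46.4 kcal/mol in electronic energy above the reactant at its lowest located minimum at M06-2X/6-31G(d)//B3LYP-D3(BJ)/def2-SVP in the gas phase. The remaining level, on a triple-zeta basis set, yields a barrier that comes to 42.4 kcal/mol in electronic energy above the reactant at its lowest located minimum at ωB97M-V/def2-TZVP//B3LYP-D3(BJ)/def2-SVP in the gas phase.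

And the product, with its carbon-oxygen double bond on C6? The geometry's own level gives a reaction energy that comes to -11.4 kcal/mol in electronic energy between the reactant and the product, each at its lowest located minimum at B3LYP-D3(BJ)/def2-SVP in the gas phase. Its neighbour on the same basis set has a reaction energy that comes to -11.5 kcal/mol in electronic energy between the reactant and the product, each at its lowest located minimum at PBE0-D3(BJ)/def2-SVP//B3LYP-D3(BJ)/def2-SVP in the gas phase. The next single point comes to a reaction energy that comes to -9.3 kcal/mol in electronic energy between the reactant and the product, each at its lowest located minimum at M06-2X/6-31G(d)//B3LYP-D3(BJ)/def2-SVP in the gas phase. The triple-zeta level has a reaction energy that comes to -13.6 kcal/mol in electronic energy between the reactant and the product, each at its lowest located minimum at ωB97M-V/def2-TZVP//B3LYP-D3(BJ)/def2-SVP in the gas phase.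

How far do the barriers stand from the geometry's own number? Take the shared basis set again: from B3LYP-D3(BJ)/def2-SVP to PBE0-D3(BJ)/def2-SVP//B3LYP-D3(BJ)/def2-SVP the barrier, counted from the reactant at its lowest located minimum, rises by 1.4 kcal/mol; both barriers are in electronic energy in the gas phase. With functional and basis set both changed, from B3LYP-D3(BJ)/def2-SVP to M06-2X/6-31G(d)//B3LYP-D3(BJ)/def2-SVP the barrier, counted from the reactant at its lowest located minimum, rises by 5.0 kcal/mol; both barriers are in electronic energy in the gas phase.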